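`C[BH-:3](C)[N+:5](c1cccc(Cl)c1)=[CH2:2]>>C[B:3](C)[N:5](c1cccc(Cl)c1)[CH3:2]`

`C[BH-:3](C)[N+:5](C1OCCO1)=[CH2:2]>>C[B:3](C)[N:5](C1OCCO1)[CH3:2]`

The two reactions shown share their class: either one, taken from left to right as drawn, is a hydride shift from boron to carbon in the Lewis adduct of a borane and an imine.

The single change between the two structures: the 3-chlorophenyl member has a 3-chlorophenyl group on N5, and the 1,3-dioxolan-2-yl member has a 1,3-dioxolan-2-yl group there. Left-hand side of each reaction: one molecule, overall neutral but with formal charges. B3 is a negative boron carrying two methyl groups and H3; N5 is a positive nitrogen bonded to B3 and to the varied group, with a double bond to the methylene carbon C2. Right-hand side: one molecule with no formal charges. B3 carries three groups, and C2, with the former H3 on it, is a methyl group on N5. Same bond changes for both members: H3-C2 is new, B3-H3 is gone, and C2-N5 drops to a single bond. Now the group. In the 3-chlorophenyl member, N5 is bonded to a carbon of a benzene ring, with chlorine meta to that carbon. In the 1,3-dioxolan-2-yl member, N5 is bonded to the carbon between the two oxygens of a five-membered ring. On both sides of both reactions the group sits directly on N5, an atom whose bonds change, and its attached carbon is two bonds from C2 and from B3.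

The same structures, optimised at B3LYP-D3(BJ)/def2-SVP, are used for both kinds of energy, and the harmonic frequencies come from that level; only the kind of energy changes; level and medium stay B3LYP-D3(BJ)/def2-SVP and the gas phase; one definition serves both members: right-hand side less left-hand side, taken between the reactant and the product, each at its lowest located minimum; lower means further towards the negative; at 1.0 kcal/mol or less apart, two reaction energies are too close to call; free energy is meant at 298.15 K, with each molecule as an ideal gas at 1 atm.

Taken in electronic energy, the reaction energy is -37.9 kcal/mol in the 3-chlorophenyl member's case and -40.2 kcal/mol in the 1,3-dioxolan-2-yl member's; the two differ by 2.3 kcal/mol, with the 1,3-dioxolan-2-yl member the lower.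

In free energy, -38.3 kcal/mol is computed as the reaction energy of the 3-chlorophenyl member, -40.5 kcal/mol as that of the 1,3-dioxolan-2-yl member: the 1,3-dioxolan-2-yl member is lower in reaction energy by 2.2 kcal/mol.

On paper, the 1,3-dioxolan-2-yl member's reaction forwards and the 3-chlorophenyl member's backwards add up to an exchange, whose energy is the 1,3-dioxolan-2-yl member's reaction energy less the 3-chlorophenyl member's.

From electronic energy to free energy, -0.4 kcal/mol is the shift of the 3-chlorophenyl member's reaction energy and -0.3 kcal/mol that of the 1,3-dioxolan-2-yl member's; the difference was -2.3 kcal/mol and becomes -2.2 kcal/mol: a change of 0.1 kcal/mol.

The count for this class covers 130 pairs built from 95 reactions: 0.5 kcal/mol is the median size of a difference's change, 2.0 kcal/mol that of a reaction energy's shift; in eight pairs out of ten the change is 1.1 kcal/mol or less; ranking is possible in electronic energy for 86 pairs: in free energy the ranking comes out the same in 70, opposite in none, too close to call in 16; this pair is one of the pairs counted for the class.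

Looking ahead to the next pair of this class, no correction is applied: the difference in electronic energy is taken over in free energy, and eight times out of ten that misses by 1.1 kcal/mol or less; the lower member stays the lower in 70 of 86 pairs that can be ranked; single reaction energies are shifted at least twice as much, 2.0 kcal/mol against 0.5 kcal/mol in the median; agreement between the two settings is counted; the accuracy of the harmonic treatment is a separate matter.

This pair's own difference changes by 0.1 kcal/mol between the two settings, within the rule's 1.1 kcal/mol; and the 1,3-dioxolan-2-yl member keeps the lower reaction energy from electronic energy to free energy.

How often such an estimate holds was counted on some computed cases of the class; for further cases it may hold less often.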